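Here is the step for today: `C#C[C@H]1[NH:3][C@H:4]1C#N>>C#C[C@H]1[NH2+:3][C-:4]1C#N`. Start with the groups on the reacting atoms: C4 bears a cyano group and the hydrogen H4, and N3 bears one hydrogen besides its two ring bonds. What changes in this step is this: a hydrogen-nitrogen bond forms and a carbon-hydrogen bond breaks; the class of this step holds steps that start from one molecule, taken from two public data sets and computed anew, that share one pattern of such changes with it. The sorting looks at the changing bonds and at which of them share an atom, at nothing beyond in the molecule; the members hold up to 9 non-hydrogen atoms. What is the reactant? `C#C[C@H]1[NH:3][C@H:4]1C#N` is a three-membered ring of one nitrogen and two carbons. N3 is the nitrogen, C4 is one ring carbon, and the other ring carbon, which carries an ethynyl group and a hydrogen, is bonded to both of them. Which atoms does H4 link? N3 and C4 are bonded to each other in the ring, so H4 passes from a ring carbon to the ring atom right beside it. Which bonds change? C4-H4 breaks and N3-H4 forms, in the same step. What is new in `C#C[C@H]1[NH2+:3][C-:4]1C#N`? N3 now bears two hydrogens and a formal positive charge, while C4 bears the cyano group, no hydrogen and a formal negative charge. Electronic energies in the gas phase, barriers from the minimum at the reactant end of the path; both levels on geometries from B3LYP-D3(BJ)/def2-SVP. At M06-2X/def2-TZVP this step's barrier is 66.0 kcal/mol, at ωB97M-V/def2-TZVP 64.1 kcal/mol: a move by -1.9 kcal/mol. Of its class 223 steps are computed alike: for them that move has a median of -1.2 kcal/mol, and eight of ten lie between -2.5 kcal/mol and 0.0 kcal/mol: this step lies inside that span. The class's median move, -1.2 kcal/mol, is smaller than the allowance, so it is the allowance that counts; for a next step computed alike expect the barrier at ωB97M-V/def2-TZVP within 1.3 kcal/mol of its barrier at M06-2X/def2-TZVP plus the class's median: in the class itself that held for eight of ten or more of the steps. Taken as it is, this step's barrier at M06-2X/def2-TZVP misses the one at ωB97M-V/def2-TZVP by 1.9 kcal/mol; the sum with the median, 64.8 kcal/mol, is 0.7 kcal/mol off, within the allowance. This step is itself among the 223 steps counted.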